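`C[SiH2:6][CH2:3]/[CH:7]=[CH:8]/c1ccc(Cl)cc1`

I begin with the bonds: Si6-C8 has to form and Si6-C3 has to break. I write the step down as drawn: `C[SiH2:6][CH2:3]/[CH:7]=[CH:8]/c1ccc(Cl)cc1>>C[SiH2:6][C@@H:8](c1ccc(Cl)cc1)[CH:7]=[CH2:3]`. As drawn, from left to right, this step is a 1,3-silyl shift of an allylsilane.

Now I read the left side. Si6 carries a methyl group, two hydrogens and the methylene carbon C3. C3 is bonded to C7, and C7 is double-bonded to C8. C8 carries one hydrogen and a chlorophenyl ring, with the chlorine para to the chain.

Now the right side. Si6 sits on C8, and C8 keeps its hydrogen and its ring. C8 now holds four different groups, so it is a stereocentre as drawn. C3 has become a methylene end. C3-C7 rises to a double bond. C7-C8 drops to a single bond. So the silicon has moved from one end of the chain C3, C7, C8 to the other end. The methyl group and the two hydrogens stay on Si6, and the ring keeps its chlorine. That is the whole drawn change: one bond forms, one bond breaks, and the double bond moves along the chain.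

Before I walk the path, I fix how I count. Barriers are counted from the minimum at the reactant end of the path; unless something else is named they are given in electronic energy, in the gas phase, at B3LYP-D3(BJ)/def2-SVP. Also, by bond order is meant the Wiberg bond order in the IAO basis, by charge the IAO charge.

I start with Si6 and its two partners, C8 and C3. 1% into the stretch of the path in which the bonds change, the electronic energy at B3LYP-D3(BJ)/def2-SVP in the gas phase stands at 22.2 kcal/mol above the minimum at the reactant end of the path; Si6-C8 is 2.85 Å long (bond order 0.03), Si6-C3 is 1.94 Å long (0.79).

Where does the transition state lie? The transition state lies at 54% of the stretch of the path in which the bonds change. How high is that saddle point? The calculation gives a barrier in electronic energy above the minimum at the reactant end of the path at B3LYP-D3(BJ)/def2-SVP in the gas phase that comes to 46.8 kcal/mol. Beside it I set a barrier in electronic energy above the minimum at the reactant end of the path at ωB97M-V/def2-TZVP//B3LYP-D3(BJ)/def2-SVP in the gas phase that comes to 46.2 kcal/mol.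

Which of the two bonds at Si6 has moved on further there? Si6-C3 is further along than Si6-C8 at the transition state. How much of the change in bond order is done at that saddle point? The two forming and breaking bonds have made 53% of their change in bond order at the transition state, on average: by that measure (under 40% early, over 60% late) it is central; where it lies on the way, in per cent of the stretch, is another measure.

Do Si6-C3 and Si6-C8 change together or one after the other? Along the path Si6-C3 changes before Si6-C8. On the path's own scale, Si6-C3 is half changed at 36% of the stretch of the path in which the bonds change, and Si6-C8 is half changed at 68% of that stretch.

Now I watch Si6-C8 and Si6-C3 again. 73% into the stretch of the path in which the bonds change, the electronic energy at B3LYP-D3(BJ)/def2-SVP in the gas phase stands at 41.8 kcal/mol above the minimum at the reactant end of the path; Si6-C8 is 2.16 Å long (bond order 0.50), Si6-C3 is 2.63 Å long (0.08). At 73% of that stretch the path is not yet at its end: the energy there lies 36.0 kcal/mol above the minimum at the product end of the path. The step carries a 5.8 kcal/mol reaction energy in electronic energy between the minima at the two ends of the path at B3LYP-D3(BJ)/def2-SVP in the gas phase.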